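Let us put the reaction on the board: `CS/[CH:8]=[CH:2]/[CH:1]=[CH2:6].c1cncc(C[CH:9]=[O:3])c1>>CS[C@H:8]1[CH:2]=[CH:1][CH2:6][C@H:9](Cc2cccnc2)[O:3]1`. The diene `[CH2:6]=[CH:1]/[CH:2]=[CH:8]/SC` carries its methylthio group on C8, one of its two ends, and its other end, C6, is a methylene end. The aldehyde `[O:3]=[CH:9]Cc1cccnc1` offers C9 and O3. C6-C9 forms and C8-O3 forms, so a ring of six atoms closes. Along the way C1-C2 rises to a double bond, C6-C1 drops to a single bond, C2-C8 drops to a single bond and C9-O3 drops to a single bond. Beside this we write the hydrogen member, the diene `[CH2:6]=[CH:1][CH:2]=[CH2:8]`, with hydrogen on C8 and the same aldehyde. So we change one group, and it stands right on an atom that gains a bond.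

What might a sulfur on C8 do? The forecaster expected the carbonyl to draw electron density from the diene. The forecaster reasoned that the sulfur lone pair would raise the electron density of the diene. It reasoned that this density would go mainly to C6, the carbon that would attack C9. From the structures one would expect the methylthio member to have the lower barrier. The forecaster expected a limited gap because the thioether conjugation with the diene would be weak.

Unless the sentence names something else, read every energy as electronic energy at ωB97M-V/def2-TZVP on geometries from B3LYP-D3(BJ)/def2-SVP in the gas phase and every barrier as measured from the separated molecules. The blind forecast that the methylthio member would have the lower barrier holds: the barrier in electronic energy above the separated molecules at ωB97M-V/def2-TZVP//B3LYP-D3(BJ)/def2-SVP in the gas phase for the hydrogen member, 24.5 kcal/mol, is higher than that for the methylthio member, 18.5 kcal/mol. On the size of the gap, the blind forecast of 3.0 kcal/mol for the gap by which the methylthio member would lie below the other, both barriers taken in electronic energy above the separated molecules at ωB97M-V/def2-TZVP//B3LYP-D3(BJ)/def2-SVP in the gas phase, came out 3.0 kcal/mol too small. The barrier in electronic energy above the separated molecules at ωB97M-V/def2-TZVP//B3LYP-D3(BJ)/def2-SVP in the gas phase of the methylthio member lies 6.0 kcal/mol below that of the hydrogen member. A second pair of barriers sits beside these: the barrier in electronic energy above the separated molecules at B3LYP-D3(BJ)/def2-SVP in the gas phase for the methylthio member, 11.5 kcal/mol, is lower than that for the hydrogen member, 18.6 kcal/mol.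

Now we turn to the two transition states. The bond orders are of Wiberg's kind, in the IAO basis and the charges are IAO charges, at B3LYP-D3(BJ)/def2-SVP. We begin where the group sits, at C8, with the bond to oxygen: the share of its change in bond order that C8-O3 has made at the transition state of the hydrogen member, 36%, is larger than that at the transition state of the methylthio member, 23%. Then we go to the other end of the diene: the share of its change in bond order that C6-C9 has made at the transition state of the methylthio member, 54%, is larger than that at the transition state of the hydrogen member, 48%. Taking the sulfur member on its own, at the transition state of the methylthio member, C6-C9 is further along than C8-O3. Placing each on its path, the transition state of the methylthio member is early, and the transition state of the hydrogen member is central. As for where the two paths end, the reaction energy in electronic energy between the separate, relaxed molecules of the two sides at ωB97M-V/def2-TZVP//B3LYP-D3(BJ)/def2-SVP in the gas phase for the hydrogen member, -28.8 kcal/mol, is higher than that for the methylthio member, -32.6 kcal/mol.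

Next we write the charges beside the reacting atoms. Among the carbons, the two members are about the same in the charge on C6, the charge on C8 and the charge on C9, all at the transition state. That leaves the oxygen: the charge on O3 at the transition state of the methylthio member, -0.52 e, is more negative than that at the transition state of the hydrogen member, -0.45 e.

Does the charge on O3 go along with the barrier here?

In this pair the lower barrier in electronic energy above the separated molecules at ωB97M-V/def2-TZVP//B3LYP-D3(BJ)/def2-SVP in the gas phase goes with the more negative charge on O3 at the transition state.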